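`CC(C)C[SiH2:7][C:4](C)=[O:9]`

Si7-O9 has to be made and Si7-C4 has to be broken in `CC(C)C[SiH2:7][C:4](C)=[O:9]>>CC(C)C[SiH2:7][O:9][C:4]C`.

The step drawn here, read from left to right, is a 1,2-shift of silicon from carbon to oxygen in an acylsilane.

What is the molecule on the left? It is a ketone-like acylsilane in which the carbonyl carbon C4 is double-bonded to O9 and singly bonded to Si7. C4 also bears a methyl group. Si7 bears two hydrogens and an isobutyl group.

What is the molecule on the right? It is an isomer of the left-hand molecule, with the same atoms and no charge on either side. O9 now bridges C4 and Si7, and the new bond Si7-O9 links the silicon to the oxygen.

What becomes of the carbon-oxygen link? C4-O9 drops to a single bond.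

What is left at C4? As drawn, this carbon has two bonds and no hydrogen, which makes the product a neutral carbene with its divalent centre at C4.

Throughout this class one molecule becomes another; each reaction energy is the difference between the reactant and the product, each at its lowest located minimum: what the product side has, less what the reactant side has; geometries, harmonic frequencies and energies are all computed at B3LYP-D3(BJ)/def2-SVP in the gas phase.

The electronic reaction energy of this step, 33.3 kcal/mol, becomes 32.7 kcal/mol with zero-point energy: the correction amounts to -0.6 kcal/mol.

Every vibration keeps some energy even at absolute zero, its zero-point energy; as many molecules leave as entered, and what changes is how stiff the vibrations are.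

Over 14,077 computed steps of every class in which one molecule becomes another (up to 26 non-hydrogen atoms), around a median of 0.0 kcal/mol, four in five of the corrections lie from -0.9 kcal/mol to +1.8 kcal/mol; without a class to go by, the estimate is the electronic reaction energy itself, give or take 1.8 kcal/mol.

Set apart as this class, 105 counted steps show a median correction of -0.7 kcal/mol, with -0.9 kcal/mol to -0.3 kcal/mol for four in five; the step told here stands inside that range.

The class's rule gives a further step's reaction energy with zero-point energy as its electronic reaction energy less 0.7 kcal/mol, give or take 0.4 kcal/mol (how far that range reaches from its median); the margins told here describe the correction's spread, not the reaction energy's accuracy.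

This step by the coarser rule: 33.3 kcal/mol unchanged, against 32.7 kcal/mol from the calculation, a gap of 0.6 kcal/mol, inside that rule's margin of 1.8 kcal/mol.

The class's rule on this step: 33.3 kcal/mol less 0.7 kcal/mol gives 32.6 kcal/mol, 0.1 kcal/mol from the computed 32.7 kcal/mol, inside the class's margin of 0.4 kcal/mol; the nearer estimate is the class's.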